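The ring of atoms in which the bonds change has five members at the saddle point of `C[N:3]=[N+:6]=[N-:2].CCO[C:9]1=[CH:7]CCC1>>CCO[C@@:9]12CCC[C@@H:7]1[N:3](C)[N:6]=[N:2]2`: N3, N6, N2, C9 and C7. The step drawn here, read from left to right, is a 1,3-dipolar cycloaddition of an azide to an alkene.

Which bonds does the drawing ask to change? The chain of three nitrogens runs from N3, which carries the methyl group, through N6 to N2. In the other molecule, C9 carries the ethoxy group and is double-bonded to C7, which carries one hydrogen, and both atoms stand in a carbon ring of five atoms. Two bonds form: N3-C7 closes on one side and N2-C9 closes on the other. C7-C9 drops to a single bond. N3-N6 drops to a single bond as well. The methyl group stays on N3 and the ethoxy group stays on C9.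

At which level was this structure found? The saddle point and the minima on both sides were optimised at B3LYP-D3(BJ)/def2-SVP, in the gas phase. Every other level here is a single point on those geometries. Unless the sentence names something else, read every energy as electronic energy at B3LYP-D3(BJ)/def2-SVP in the gas phase and every barrier as measured from the separated molecules.

What, then, does each of the other levels do to the barrier, and in which direction? The first level to ask about keeps the basis set of the geometry's own level. From B3LYP-D3(BJ)/def2-SVP to B3LYP/def2-SVP//B3LYP-D3(BJ)/def2-SVP the barrier, counted from the separated molecules, rises by 7.9 kcal/mol; both barriers are in electronic energy in the gas phase.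

The next two levels share one functional and differ in basis set. For the first of the pair, from B3LYP-D3(BJ)/def2-SVP to M06-2X/6-31G(d)//B3LYP-D3(BJ)/def2-SVP the barrier, counted from the separated molecules, rises by 4.2 kcal/mol; both barriers are in electronic energy in the gas phase. For the second of the pair, from B3LYP-D3(BJ)/def2-SVP to M06-2X/def2-TZVP//B3LYP-D3(BJ)/def2-SVP the barrier, counted from the separated molecules, rises by 9.4 kcal/mol; both barriers are in electronic energy in the gas phase.

One level remains, with a functional and a basis set of its own. Here, from B3LYP-D3(BJ)/def2-SVP to ωB97X-D/6-311+G(d,p)//B3LYP-D3(BJ)/def2-SVP the barrier, counted from the separated molecules, rises by 5.6 kcal/mol; both barriers are in electronic energy in the gas phase.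

How high is the barrier itself at each of these levels? Taken in the same order, the barrier in electronic energy above the separated molecules in the gas phase, always with the saddle point and the minima on both sides as optimised at B3LYP-D3(BJ)/def2-SVP, comes to 16.8 kcal/mol at B3LYP-D3(BJ)/def2-SVP, 24.7 kcal/mol at B3LYP/def2-SVP, 21.0 kcal/mol at M06-2X/6-31G(d), 26.2 kcal/mol at M06-2X/def2-TZVP and 22.4 kcal/mol at ωB97X-D/6-311+G(d,p).

What of the two ends of the path, the molecules on the left and the ring system on the right? The step comes out with a -29.8 kcal/mol reaction energy at B3LYP-D3(BJ)/def2-SVP in the gas phase, in electronic energy, between the separate, relaxed molecules of the two sides. The next entry is a -22.1 kcal/mol reaction energy at B3LYP/def2-SVP//B3LYP-D3(BJ)/def2-SVP in the gas phase, in electronic energy, between the separate, relaxed molecules of the two sides. The pair that shares a functional has a -36.7 kcal/mol reaction energy at M06-2X/6-31G(d)//B3LYP-D3(BJ)/def2-SVP in the gas phase, in electronic energy, between the separate, relaxed molecules of the two sides and a -29.2 kcal/mol reaction energy at M06-2X/def2-TZVP//B3LYP-D3(BJ)/def2-SVP in the gas phase, in electronic energy, between the separate, relaxed molecules of the two sides. The remaining level gives a -33.7 kcal/mol reaction energy at ωB97X-D/6-311+G(d,p)//B3LYP-D3(BJ)/def2-SVP in the gas phase, in electronic energy, between the separate, relaxed molecules of the two sides.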